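The forecaster thought of the four-membered lactone ring before anything else on the page. The drawing in question is `C[C@@:4]1(C2OCCO2)[CH2:2][O:6][C:8]1=O>>C[C:4](C1OCCO1)=[CH2:2].O=[C:8]=[O:6]`. The step drawn here, read from left to right, is a loss of carbon dioxide from a beta-lactone ([2+2] cycloreversion to an alkene). The ring holds four atoms: C4, C2, O6 and C8. C4 bears a methyl group and a cyclic acetal, C2 is a plain methylene, and C8 is the carbonyl carbon. C4-C8 and C2-O6 break, C4-C2 rises to a double bond, and O6-C8 rises to a double bond in the carbon dioxide.

The forecaster reasoned that both ring bonds would go in one concerted event with no intermediate. It reasoned that expelling so stable a small molecule should help the step along. It argued that the four-membered ring should still resist, since a well-overlapped suprafacial arrangement would be out of reach and some charge separation should come in along the way. The forecaster judged that the quaternary C4 should bring the barrier somewhat under that of a bare lactone of this ring size.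

Then came the question of which bond would give more. The forecaster expected the carbon-oxygen bond to be the looser one in this ring, since stretching it should put negative charge on the oxygen and positive charge on the alkyl carbon. That alkyl carbon would be the unsubstituted C2, and the forecaster thought it would carry positive charge poorly. The forecaster reasoned that C4 could support partial charge better with its two groups, but that this carbon would sit on the carbon-carbon bond. It concluded that neither bond could run far ahead of the other, that the two would stretch almost in step, and that C2-O6 would end up slightly longer than C4-C8. The forecaster pictured a saddle point sitting midway between the closed ring and the separated fragments.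

The optimised structures take the carbon-carbon ring bond from a C4-C8 distance of 1.54 Å at the reactant end of the path to a C4-C8 distance of 1.83 Å at the transition state. The forecast of 1.95 Å for C4-C8 was 0.12 Å too long, which counts as a hit. The carbon-oxygen ring bond runs from a C2-O6 distance of 1.46 Å at the reactant end of the path to a C2-O6 distance of 2.09 Å at the transition state. The forecast of 2.05 Å for C2-O6 was 0.04 Å too short, which counts as a hit.

What does all that stretching cost? What follows is electronic energy at ωB97M-V/def2-TZVP on geometries from B3LYP-D3(BJ)/def2-SVP in the gas phase wherever nothing else is named, with each barrier counted from the minimum at the reactant end of the path. The barrier in electronic energy above the minimum at the reactant end of the path in the gas phase, always with the saddle point and the minima on both sides as optimised at B3LYP-D3(BJ)/def2-SVP, comes to 40.5 kcal/mol at B3LYP-D3(BJ)/def2-SVP, 40.5 kcal/mol at B3LYP/6-31G(d), 45.2 kcal/mol at PBE0-D3(BJ)/def2-SVP, 47.3 kcal/mol at ωB97X-D/def2-SVP and 44.7 kcal/mol at ωB97M-V/def2-TZVP. The blind forecast of 38.0 kcal/mol for the barrier in electronic energy above the minimum at the reactant end of the path at ωB97M-V/def2-TZVP//B3LYP-D3(BJ)/def2-SVP in the gas phase was 6.7 kcal/mol too low.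

A chemist planning this step would ask about the surroundings next. Going from the gas phase to a conductor-like polarizable continuum model of acetonitrile at B3LYP-D3(BJ)/def2-SVP, in electronic energy, lowers the barrier, counted from the reactant at its lowest located minimum, by 2.0 kcal/mol. Turning to the second solvent, going from the gas phase to a conductor-like polarizable continuum model of toluene at B3LYP-D3(BJ)/def2-SVP, in electronic energy, lowers the barrier, counted from the reactant at its lowest located minimum, by 1.1 kcal/mol. The step as a whole comes out at a reaction energy of -13.5 kcal/mol in electronic energy between the minima at the two ends of the path at ωB97M-V/def2-TZVP//B3LYP-D3(BJ)/def2-SVP in the gas phase.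

How do the four changing bonds stand at the saddle point? Bond orders are Wiberg bond orders in the IAO basis and charges are IAO charges, at B3LYP-D3(BJ)/def2-SVP. The ring bonds show C4-C8 with a bond order of 0.49 at the transition state and C2-O6 with a bond order of 0.25. The other pair shows C4-C2 with a bond order of 1.27 and O6-C8 with a bond order of 1.48. Measured against the finished molecules, C4-C8 has covered 46% of the way to its product bond order, and C2-O6 has covered 72% of the way to its product bond order. At the transition state, C2-O6 is further along than C4-C8. The two bonds are further out of step than the forecaster expected. Taking the path as a whole, along the path the bonds change in one stage. The two breaking bonds have made 59% of their change in bond order on average at the transition state. As for the position of the saddle point, the blind forecast that the transition state would be central holds: the saddle point is central.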